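`C[CH:8](O)[CH2:9][NH:5]/[CH:2]=[CH:4]\N`

You begin with two bonds: C8-C4 has to form and C8-C9 has to break in this step: `C[CH:8](O)[CH2:9][NH:5]/[CH:2]=[CH:4]\N>>C[C@H:8](O)[C@H:4](N)/[CH:2]=[NH+:5]\[CH2-:9]`. A carbon-carbon bond forms, a carbon-carbon bond breaks, a carbon-nitrogen single bond becomes a double bond and a carbon-carbon double bond becomes a single bond: this pattern the step shares with the other members of its class, steps that start from one molecule, all from a public data set, all recomputed alike. The sorting looks at the changing bonds and at which of them share an atom, at nothing beyond in the molecule; the members hold up to 9 non-hydrogen atoms.

What do you have on the left? One open chain, neutral as drawn, with no ring. C8 carries a methyl group, a hydroxyl group and a hydrogen, and it is joined to the methylene carbon C9. From C9 the chain runs to N5, which bears one hydrogen, and on to C2. C2 and C4 share the double bond, each with one hydrogen, and C4 also carries an amino group. The molecule holds two nitrogens: N5 lies inside the chain, and the amino nitrogen sits on C4. What is new on the right? N5-C2 rises to a double bond and C2-C4 drops to a single bond. C4 now bears C8 beside its amino group, and C4 and C8 are drawn as stereocentres. N5 carries a formal positive charge, and C9, a methylene end bound to N5 alone, carries a formal negative charge. And the saddle point? There the reacting atoms form a ring of five atoms.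

Both barriers are electronic energies in the gas phase, counted from the minimum at the reactant end of the path, on geometries from B3LYP-D3(BJ)/def2-SVP. At M06-2X/def2-TZVP this step's barrier is 83.2 kcal/mol, at ωB97M-V/def2-TZVP 84.2 kcal/mol: a move by +1.0 kcal/mol. That move has a median of +0.4 kcal/mol in its class (38 steps computed alike) and runs from -1.2 kcal/mol to +1.5 kcal/mol in eight of ten: this step lies inside that span. A small median move, +0.4 kcal/mol: the allowance is what to mind; for a next step of this class computed alike, add the class's median to its barrier at M06-2X/def2-TZVP and allow 1.6 kcal/mol either way for the barrier at ωB97M-V/def2-TZVP: in the class itself that held for eight of ten or more of the steps. This step's own barriers, 83.2 kcal/mol at M06-2X/def2-TZVP and 84.2 kcal/mol at ωB97M-V/def2-TZVP, differ by 1.0 kcal/mol; the class's median added gives a sum of 83.6 kcal/mol, 0.6 kcal/mol away: within the allowance. This step is itself among the 38 steps counted.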